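I begin with the drawing: `[c:8]1c(c(Cc2nnn[nH]2)cc(Br)c1)N(C(=O)c1ccc(S(=O)(=O)N(C)c2ccc(Cl)cc2)cc1)C[CH:7]=[CH2:9]>>c1c(C(N2c3[c:8]([CH2:9][CH:7]C2)cc(cc3Cc2nnn[nH]2)Br)=O)ccc(S(N(c2ccc(cc2)Cl)C)(=O)=O)c1`. C8 is a carbon of the bromine-bearing aryl ring, drawn with an open valence and no hydrogen. The bromine stands meta to C8. The ring neighbour of C8 carries the amide nitrogen. That nitrogen also bears the carbonyl group and a methylene joined to C7. C7 is double-bonded to C9, the terminal methylene. The other ring neighbour of the nitrogen-bearing carbon holds a methylene with a tetrazole ring on it.

Now I list the changes. C9-C8 forms. C9-C7 becomes a single bond. Nothing breaks in the drawing. On the product side, C7 carries the open valence. The step is an attack of an aryl radical on an allyl group that closes a six-membered ring.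

Two questions come next. How close are C9 and C8 at the saddle point? How long is the old double bond there? I note the reactant value for comparison: a C9-C7 distance of 1.32 Å at the path's start.

Now the transition state. I find C9-C8 at 2.30 Å at the transition state and a C9-C7 distance of 1.35 Å in the transition state. The closed ring has C9-C8 at 1.51 Å at the end of the path and a C9-C7 distance of 1.49 Å in the path's last minimum.

How high is the step? I fix the terms before any height: barriers count from the minimum on the reactant side, in gas-phase free energy (298 K and 1 atm, Grimme's treatment of low modes). The source of the energies and geometries is OrbMol v2, a neural network potential. For this closure I get a barrier of 7.8 kcal/mol. The path started from a single starting conformer.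

Where does the step finish? I arrive at a -37.3 kcal/mol reaction energy between the minima at either end. The potential imitates ωB97M-V with def2-TZVPD.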